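Let us put the methoxymethyl member on the board: `C/[N+:8]([CH2-:6])=[CH:3]\C#N.COC[CH:4]=[CH2:2]>>COC[C@H:4]1[C@@H:3](C#N)[N:8](C)[CH2:6][CH2:2]1`. In the dipole `C/[N+:8]([CH2-:6])=[CH:3]\C#N`, C3 carries the cyano group, C6 is a bare methylene end, and N8 between them carries a methyl group. In the alkene `COC[CH:4]=[CH2:2]`, C2 is a bare methylene end and C4 carries the methoxymethyl group. Two bonds form, C3-C4 and C6-C2, and C4-C2 and C3-N8 each drop to a single bond, which gives us `COC[C@@H:4]1[CH2:2][CH2:6][N:8](C)[C@@H:3]1C#N` with its five-membered ring. In the other member, the alkene `[CH2:2]=[CH:4]C` brings a methyl group to C4, and the dipole stays as it is. The one change sits on C4, an atom that gains a bond. Both groups reach C4 through a saturated carbon, and the oxygen of the methoxymethyl group is joined to that carbon.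

The forecaster reasoned that a methyl group would donate weakly and leave the alkene a slightly poorer acceptor. It reasoned that the oxygen would withdraw through the chain and lower the empty orbital of the alkene. The forecaster expected the filled orbital of the dipole to work with that empty orbital, and that a narrower gap between them would trim the barrier. A weak electrostatic contact between the ether oxygen and the nitrogen should help a bit further. The forecaster expected the methoxymethyl member to have the lower barrier, and it guessed a size for the gap.

What follows is electronic energy at ωB97M-V/def2-TZVP on geometries from B3LYP-D3(BJ)/def2-SVP in the gas phase, with each barrier counted from the separated molecules, wherever nothing else is named. The blind forecast that the methoxymethyl member would have the lower barrier holds: the barrier in electronic energy above the separated molecules at ωB97M-V/def2-TZVP//B3LYP-D3(BJ)/def2-SVP in the gas phase for the methoxymethyl member, -0.8 kcal/mol, is lower than that for the methyl member, 3.1 kcal/mol. Now the size of that gap: the blind forecast of 1.3 kcal/mol for the gap by which the methoxymethyl member would lie below the other, both barriers taken in electronic energy above the separated molecules at ωB97M-V/def2-TZVP//B3LYP-D3(BJ)/def2-SVP in the gas phase, came out 2.6 kcal/mol too small. Read from one member to the other, the barrier in electronic energy above the separated molecules at ωB97M-V/def2-TZVP//B3LYP-D3(BJ)/def2-SVP in the gas phase of the methoxymethyl member lies 3.9 kcal/mol below that of the methyl member.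

Let us turn to the two transition states. Charges are IAO charges and bond orders are Wiberg bond orders in the IAO basis, at B3LYP-D3(BJ)/def2-SVP. The group stands on C4, and that is the atom we look at next. The calculation has -0.15 e on C4 at the transition state of the methoxymethyl member, beside -0.13 e on C4 at the transition state of the methyl member. Then come the two forming bonds and the other reacting atoms. The two members are about the same in the mean share of their change in bond order that the two forming bonds have made, the charge on C3, the charge on C6, the charge on C2 and the synchronicity, all at the transition state. As for the place on the path, the transition state is early in both members.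

Where does the step end? The reaction energy in electronic energy between the separate, relaxed molecules of the two sides at ωB97M-V/def2-TZVP//B3LYP-D3(BJ)/def2-SVP in the gas phase for the methoxymethyl member, -67.9 kcal/mol, is lower than that for the methyl member, -63.6 kcal/mol.

One more pair of barriers goes on the board. The barrier in electronic energy above the separated molecules at B3LYP-D3(BJ)/def2-SVP in the gas phase for the methoxymethyl member, -5.5 kcal/mol, is lower than that for the methyl member, -0.3 kcal/mol.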